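What the forecaster could see was the drawn reaction `C[N+:1](C)([O-:4])[CH2:5][CH:9]1CCCC1>>C[N:1](C)[OH:4].C1CC[C:9](=[CH2:5])C1`, the list of bonds that change, and the method and medium of the calculation to come. What it could not see was any energy, any length, or anything else about the saddle point. The starting material `C[N+:1](C)([O-:4])[CH2:5][CH:9]1CCCC1` carries an oxide oxygen, O4, on a positively charged nitrogen, N1, which also bears two methyl groups and the methylene carbon C5. C5 is attached to C9, a carbon of a five-membered ring, and C9 carries the hydrogen H9. On the product side stand `C[N:1](C)[OH:4]` and `[CH2:5]=[C:9]1CCCC1`. Reading one side against the other, H9-O4 forms, H9-C9 breaks, C5-N1 breaks, and C9-C5 rises to a double bond.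

The forecaster pictured a single event with no intermediate, in which O4 would act as an internal base on H9 while N1 departs from C5. It reasoned that the barrier should reflect the stretching of two bonds at once, and that the developing bond to oxygen and the incipient pi bond would offset part of that cost. The forecaster argued that a tertiary hydrogen and a disubstituted alkene should ease the step somewhat. It thought that the exocyclic position of the new double bond would be tolerated by the ring, and that H9 could align with the nitrogen-oxygen bond because C5 lies outside the ring. In the forecaster's view the two methyl groups on N1 would help O4 in its role as base. From these considerations came its estimate of the barrier. For the geometry, the forecaster expected the transfer of H9 to be roughly midway, and it expected C5-N1 to be stretched markedly, since the nitrogen would leave as the pi bond develops. The forecaster judged that both changes would be partly advanced and that the charge separation would be cancelled gradually, so it expected a central transition state.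

Geometry comes before energy. At the start of the computed path the two bonds that must go are H9-C9 measuring 1.10 Å at the reactant end of the path and C5-N1 measuring 1.53 Å. The optimised saddle point has H9-C9 measuring 1.32 Å at the transition state. On this carbon-hydrogen distance, the forecast of 1.35 Å for H9-C9 came out 0.03 Å too long, which counts as a hit. The receiving side of the transfer shows H9-O4 measuring 1.28 Å. The bond to the leaving nitrogen appears as C5-N1 measuring 2.07 Å. The forecast of 1.95 Å for C5-N1 came out 0.12 Å too short, which counts as a hit. The four atoms that define the elimination lie with an angle H9-C9-C5-N1 of 1° at the transition state.

The height of the step needs a convention, stated once: unless something else is named, an energy here is a free energy (harmonic, 1 atm) at M06-2X/def2-TZVP on geometries from B3LYP-D3(BJ)/def2-SVP in the gas phase, and a barrier is counted from the reactant at its lowest located minimum. The calculation places the saddle point at a 24.7 kcal/mol barrier in free energy (harmonic, 1 atm) above the reactant at its lowest located minimum at M06-2X/def2-TZVP//B3LYP-D3(BJ)/def2-SVP in the gas phase. For this quantity, the blind forecast of 28.0 kcal/mol for the barrier in free energy (harmonic, 1 atm) above the reactant at its lowest located minimum at M06-2X/def2-TZVP//B3LYP-D3(BJ)/def2-SVP in the gas phase came out 3.3 kcal/mol too high. The products lie at a reaction energy of -11.9 kcal/mol in free energy (harmonic, 1 atm) between the separate, relaxed molecules of the two sides at M06-2X/def2-TZVP//B3LYP-D3(BJ)/def2-SVP in the gas phase.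

There remains the question of where along the change the saddle point stands, and this is asked of bond orders; the bond orders are of Wiberg's kind, in the IAO basis and the charges are IAO charges, at B3LYP-D3(BJ)/def2-SVP. For the transfer of the hydrogen, H9-C9 has made 50% of its change in bond order at the transition state, and H9-O4 has made 49% of its change in bond order. For the departure of nitrogen, C5-N1 has made 55% of its change in bond order. The carbon-carbon link between them is found as C9-C5 with a bond order of 1.35. Over the set, the three forming and breaking bonds have made 52% of their change in bond order on average, with a synchronicity of 0.96 at the transition state. Regarding the position of the saddle point, the blind forecast that the transition state would be central holds: the transition state is central.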